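Here is the drawing, and the groups around the reacting atoms are the place to begin: `c1(ccc(N(S(c2c(cc(C)cc2C)C)(=O)=O)[CH2:1])cc1)Nc1nc(NC)ncc1.[CH2:8]=[CH:4]C(=O)OC>>c1c(Nc2nc(NC)ncc2)ccc(N([CH2:1][CH2:8][CH:4]C(=O)OC)S(=O)(=O)c2c(cc(C)cc2C)C)c1`. C1 is a methylene carbon with an open valence, and it sits on a nitrogen that also carries the sulfonyl group, with its ring of three methyl groups, and a benzene ring that bears a second amino nitrogen. On the other partner, C8 is the bare methylene end of the alkene, and C4 carries one hydrogen and the ester group. The drawing shows an addition of a carbon radical to an alkene bearing an acceptor group. C1-C8 is the one new bond, C8-C4 becomes a single bond, and nothing drawn breaks. In the product the open valence stands on C4, right beside the ester group.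

Now the open questions. How close are C1 and C8 in the transition structure? How much has the length of the alkene bond changed there? How high does the barrier lie, and where does the step finish?

The optimised saddle point has a C1-C8 separation of 2.32 Å at the saddle and C8-C4 at 1.35 Å at the transition state. For the alkene bond on either side of it, the calculation yields C8-C4 measuring 1.32 Å at the start of the path and C8-C4 at 1.48 Å at the product end. The new bond stands at C1-C8 at 1.54 Å at the end of the path.

Turning to the energy of the step, energies are gas-phase electronic energy, measured from the partners' complex. OrbMol v2 (a neural network potential) gave both energies and geometries. The addition faces a 7.8 kcal/mol barrier. As for where the step finishes, the computed result is a reaction energy of -21.7 kcal/mol, between the path's two minima. The start is one located arrangement of the partners, in one conformer, which need not be the lowest. The potential approximates ωB97M-V/def2-TZVPD.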